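The forecaster's first thought on seeing the structures was that the central ketene carbon should be very electrophilic. The step as drawn is this: `FC(F)(F)[C:8]([CH:3]=[C:7]=[O:4])=[O:5].C[C:10](C(F)F)=[O:1]>>C[C@@:10]1(C(F)F)[O:5][C:8](C(F)(F)F)=[CH:3][C:7](=[O:4])[O:1]1`. As drawn, from left to right, this step is a [4+2] cycloaddition of an alpha-oxoketene with a carbonyl compound to a 1,3-dioxin-4-one. Partner A is `[O:4]=[C:7]=[CH:3][C:8](=[O:5])C(F)(F)F`, which bears C3, O4, O5, C7 and C8, and partner B is `C[C:10](=[O:1])C(F)F`, which bears O1 and C10. What can be read off the drawing comes before any judgement. Two bonds form, O5-C10 and C7-O1. The drawn product holds a six-membered ring with two oxygens. C8 carries the trifluoromethyl group, and C10 carries a methyl group and a difluoromethyl group.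

What, then, might a reader of these structures claim? The forecaster reasoned that the trifluoromethyl group would drain electron density from the conjugated system and sharpen the appetite of C7. To the forecaster, O1 would be the best donor present despite its neighbouring difluoromethyl group. It reasoned that the approach of O1 to C7 should be the dominant event. O5 was thought to be a weak nucleophile. The forecaster expected C10 to become a good acceptor only once charge had built up at O1. From this it inferred that C7-O1 should be fairly short at the transition state, and that O5-C10 should remain long. The forecaster reasoned that fluorination on both partners should raise the barrier, and that the electrophilic ketene should partly compensate. The forecaster concluded that the transition state should be central because one bond would be ahead and the other would trail.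

Each of these claims needs its own test. What has to be known first is how close the reacting atoms come. The optimised saddle point has C7-O1 at 1.95 Å at the transition state. The forecast of 1.80 Å for C7-O1 is 0.15 Å shorter than the calculated value and counts as a hit. The second new bond faces the same question. In the calculation the saddle point has O5-C10 at 2.21 Å; the forecast of 2.40 Å for O5-C10 is 0.19 Å longer than the calculated value. A length means little without its end point, so what do the finished bonds look like? The ring in the computed product has C7-O1 at 1.38 Å at the product end of the path and O5-C10 at 1.44 Å.

How high is the climb to that geometry? An energy needs its terms stated before it can be trusted. What follows is electronic energy at ωB97M-V/def2-TZVP on geometries from B3LYP-D3(BJ)/def2-SVP in the gas phase wherever nothing else is named, with each barrier counted from the complex of the two partners. The calculation gives a barrier of 9.8 kcal/mol in electronic energy above the complex of the two partners at ωB97M-V/def2-TZVP//B3LYP-D3(BJ)/def2-SVP in the gas phase. The blind forecast of 22.0 kcal/mol for the barrier in electronic energy above the complex of the two partners at ωB97M-V/def2-TZVP//B3LYP-D3(BJ)/def2-SVP in the gas phase lies 12.2 kcal/mol over the calculated value.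

What does each partner pay for reaching that geometry? Partner A needs 14.2 kcal/mol of electronic energy to distort partner A into its transition-state shape at B3LYP-D3(BJ)/def2-SVP in the gas phase. Partner B needs 4.9 kcal/mol of electronic energy to distort partner B into its transition-state shape at B3LYP-D3(BJ)/def2-SVP in the gas phase. Contact between the two brings an electronic interaction energy of -21.6 kcal/mol between the two distorted partners at the transition state at B3LYP-D3(BJ)/def2-SVP in the gas phase. And what of the other end of the path? The step as a whole has a reaction energy in electronic energy between the minima at the two ends of the path at ωB97M-V/def2-TZVP//B3LYP-D3(BJ)/def2-SVP in the gas phase that comes to -21.5 kcal/mol.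

Which way can electrons flow between the partners? The frontier orbitals have to be known for that. Partner A has the HOMO of partner A at -7.9 eV at B3LYP-D3(BJ)/def2-SVP and the LUMO of partner A at -2.3 eV at B3LYP-D3(BJ)/def2-SVP. Partner B has the HOMO of partner B at -7.5 eV at B3LYP-D3(BJ)/def2-SVP and the LUMO of partner B at -1.4 eV at B3LYP-D3(BJ)/def2-SVP. The gap from the HOMO of partner A to the LUMO of partner B at B3LYP-D3(BJ)/def2-SVP, 6.5 eV, is larger than the gap from the HOMO of partner B to the LUMO of partner A at B3LYP-D3(BJ)/def2-SVP, 5.2 eV. Does charge actually move, and how far have the bonds come? Both questions need a definition. Charges are IAO charges and bond orders are Wiberg bond orders in the IAO basis, at B3LYP-D3(BJ)/def2-SVP. At the saddle point, partner B has given up 0.12 e of charge at the transition state, and partner A has taken up 0.12 e of charge at the transition state.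

The new bonds come next. The bond order of C7-O1 at the transition state, 0.29, is larger than that of O5-C10, 0.15. Measured against the product, C7-O1 has covered 29% of the way to its product bond order at the transition state, and O5-C10 has covered 16% of the way to its product bond order. On average the two forming bonds stand at 22% of their change in bond order. The forming pair has a synchronicity of 0.70 at the transition state. What of the bonds already present in partner A? The saddle point has C8-C3 with a bond order of 1.26 at the transition state and C3-C7 with a bond order of 1.39. The blind forecast that the transition state would be central does not hold: this is an early transition state.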